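`COc1cccc([N:2]=[N+:4]=[N-:8])c1.C[C:1]#[C:5]Br`

Begin with the ring of five atoms in which the bonds change: N2, N4 and N8 from the azide, C1 and C5 from the alkyne. Here is the reaction as drawn, with those labels on the atoms: `COc1cccc([N:2]=[N+:4]=[N-:8])c1.C[C:1]#[C:5]Br>>COc1cccc(-[n:2]2[n:4][n:8][c:1](C)[c:5]2Br)c1`. The step drawn here, read from left to right, is a 1,3-dipolar cycloaddition of an azide to an alkyne.

Let us read the structures together. What does the azide look like? It is a chain of three nitrogens: N2 carries the aromatic ring with its methoxy group, N4 in the middle bears a formal positive charge, and N8 at the end of the chain bears a formal negative charge. And the alkyne? C1 and C5 are joined by a triple bond; C1 carries the methyl group and C5 carries the bromine. Now look at the right-hand side. N2 is bonded to C5 and N8 is bonded to C1, so a ring closes. That gives you the two new bonds: N2-C5 forms and N8-C1 forms. Nothing leaves: the aromatic ring stays on N2, the bromine on C5, the methyl group on C1.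

You have the atoms and the bonds. For the numbers you need two conventions. What follows is electronic energy at B3LYP-D3(BJ)/def2-SVP in the gas phase wherever nothing else is named, with each barrier counted from the complex of the two partners. Also, the bond orders are of Wiberg's kind, in the IAO basis. Three things are open for you: where the saddle point lies, how high it stands, and how far the two new bonds have come there.

Walk along the path from the reactant end. Where does the transition state lie? The transition state lies at 28% of the stretch of the path in which the bonds change. Look at N2-C5 and N8-C1 at that point. 28% into the stretch of the path in which the bonds change, the electronic energy at B3LYP-D3(BJ)/def2-SVP in the gas phase stands at 21.7 kcal/mol above the complex of the two partners; N2-C5 is 2.25 Å long (bond order 0.24), N8-C1 is 2.16 Å long (0.29).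

How high is the climb, then? The climb comes out as a barrier of 21.7 kcal/mol in electronic energy above the complex of the two partners at B3LYP-D3(BJ)/def2-SVP in the gas phase. In a further calculation it comes out as a barrier of 25.7 kcal/mol in electronic energy above the complex of the two partners at ωB97M-V/def2-TZVP//B3LYP-D3(BJ)/def2-SVP in the gas phase.

How far have the two forming bonds come, judged by their bond orders? The two forming bonds have made 21% of their change in bond order at the transition state, on average: by that measure (under 40% early, over 60% late) it is early; where it lies on the way, in per cent of the stretch, is another measure. The path runs in one stage.

Stay with N2-C5 and N8-C1 and go on along the stretch. 100% into the stretch of the path in which the bonds change, the electronic energy at B3LYP-D3(BJ)/def2-SVP in the gas phase stands at 47.3 kcal/mol below the complex of the two partners; N2-C5 is 1.45 Å long (bond order 1.14), N8-C1 is 1.38 Å long (1.27).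

The point at 100% of that stretch is not the path's end: its energy stands 17.1 kcal/mol above the minimum at the product end of the path. The calculation gives a reaction energy of -64.4 kcal/mol in electronic energy between the minima at the two ends of the path at B3LYP-D3(BJ)/def2-SVP in the gas phase.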